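Look first at the groups on and next to the reacting atoms in this reaction: `CC(=O)[C:8](=[O:9])[C@@H:2](C)[Si:3](C)(C)C>>CC(=O)/[C:8]([O:9][Si:3](C)(C)C)=[CH:2]/C`. As drawn, from left to right, this step is a 1,3-shift of a silyl group from carbon to oxygen. What sits at C2 in the reactant? You find a hydrogen, a methyl group and C8, and the fourth bond goes to Si3, the silicon of a trimethylsilyl group; the drawing marks C2 as a stereocentre. And at C8? That carbon is double-bonded to O9, and its other neighbour is the carbonyl carbon of an acetyl group. You are reading a diketone, then, with its two carbonyl carbons bonded to each other and the silyl group on the carbon beside them. What is the molecule on the right? It is a silyl enol ether: O9 bears the trimethylsilyl group and is bonded to C8, C8 bears the acetyl group, and C2 bears a hydrogen and a methyl group. The drawing places the acetyl group and the methyl group on C2 on opposite sides of the carbon-carbon double bond, and C2 has lost its stereocentre. Which bonds change? Si3-O9 forms and Si3-C2 breaks, as silicon passes from C2 to O9. C2-C8 rises to a double bond, and C8-O9 drops to a single bond.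

Only the level of the energy changes: the geometries are those of B3LYP-D3(BJ)/def2-SVP; the energies are electronic, in the gas phase; by reaction energy is meant the difference between the reactant and the product, each at its lowest located minimum. This step's reaction energy is -18.7 kcal/mol at B3LYP/def2-SVP and -15.9 kcal/mol at B3LYP-D3(BJ)/def2-SVP: the reaction energy shifts by +2.8 kcal/mol. Within the class, over 203 counted steps, the shift has a median of +1.4 kcal/mol, eight of ten from +0.2 kcal/mol to +2.8 kcal/mol; this step is among those counted and lies at the upper end of that span. Given a further step of the class, add 1.4 kcal/mol to its reaction energy at B3LYP/def2-SVP to estimate the one at B3LYP-D3(BJ)/def2-SVP, allowing 1.4 kcal/mol, that span's farthest reach from its median; what the margin covers is the shift's spread among the counted steps, not the error of either level. For this step the rule yields -18.7 kcal/mol plus 1.4 kcal/mol, that is -17.3 kcal/mol, against -15.9 kcal/mol at B3LYP-D3(BJ)/def2-SVP, 1.4 kcal/mol away, inside the margin.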